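`O=C[C:9]#[N+:4][S-:5].CC(=O)c1ccc([C:1]#[CH:7])cc1`

The labelled atoms C9, N4, S5, C1 and C7 carry the bonds to be made and broken in `O=C[C:9]#[N+:4][S-:5].CC(=O)c1ccc([C:1]#[CH:7])cc1>>CC(=O)c1ccc(-[c:1]2[c:9](C=O)[n:4][s:5][cH:7]2)cc1`. The step drawn here, read from left to right, is a 1,3-dipolar cycloaddition of a nitrile sulfide to an alkyne. C9-C1 and S5-C7 are the new bonds on the product side, each joining an atom of one reactant to an atom of the other. The nitrile sulfide is a short open chain: a formyl group on C9, a triple bond from C9 to N4, and a terminal sulfur, S5, attached to N4. As drawn, N4 carries a formal positive charge and S5 a formal negative charge. The alkyne is a benzene ring with two groups para to each other, an acetyl group and an ethynyl group. In the ethynyl group, C1 is the carbon attached to the benzene ring and C7 is the end carbon, which bears a hydrogen. The product is one neutral molecule with no formal charges. Its new five-membered ring holds three carbons, one nitrogen and one sulfur. The carbon-nitrogen triple bond and the carbon-carbon triple bond of the two reactants are gone as triple bonds, and each of these atom pairs is now joined by a bond of that ring. The new C9-C1 bond puts the formyl group and the acetyl-bearing benzene ring on neighbouring ring carbons. The new S5-C7 bond places the ring's one hydrogen on the carbon bonded to sulfur. All energies are electronic energies in the gas phase; the two levels differ in how the energy is computed, not in the structures: the geometries are those of B3LYP-D3(BJ)/def2-SVP; reaction energies are differences between the separate, relaxed molecules of the two sides. At B3LYP-D3(BJ)/def2-SVP this step's reaction energy is -83.7 kcal/mol; at ωB97M-V/def2-TZVP it is -92.2 kcal/mol: a shift of -8.5 kcal/mol. In this class, with 396 steps counted, the same change of level shifts the reaction energy by -6.5 kcal/mol in the median, by -8.3 kcal/mol to -4.7 kcal/mol in eight of ten; this step, one of those counted, lies under that span. With a further step of this class in hand, the estimate of the reaction energy at ωB97M-V/def2-TZVP is the value at B3LYP-D3(BJ)/def2-SVP less 6.5 kcal/mol, give or take 1.8 kcal/mol, that span's farthest reach from its median; the margin tells how well the one level can stand in for the other in this class, not how accurate either is. On this step: -83.7 kcal/mol less 6.5 kcal/mol gives -90.2 kcal/mol, against -92.2 kcal/mol at ωB97M-V/def2-TZVP; the difference, 2.0 kcal/mol, is outside the margin.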